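I start with what the forecaster could see: the structures, the bonds that change, the level and the medium. It could see no number of the calculation. The step as drawn is `O=c1o[cH:2][cH:8][cH:5][cH:4]1.c1ccc(C[CH:1]=[CH2:3])cc1>>O=C1O[C@@H:2]2[CH:8]=[CH:5][C@H:4]1[CH2:3][C@@H:1]2Cc1ccccc1`.

As drawn, from left to right, this step is a Diels-Alder reaction of a 2-pyrone with an alkene.

Partner A is `O=c1[cH:4][cH:5][cH:8][cH:2]o1`, which bears C2, C4, C5 and C8, and partner B is `[CH2:3]=[CH:1]Cc1ccccc1`, which bears C1 and C3.

Now I read the drawing, atom by atom. Partner A is a six-membered ring. It holds a ring oxygen and a carbonyl group, and the two are bonded to each other. C2 stands next to the ring oxygen. C4 stands next to the carbonyl carbon. C8 and C5 lie between them. Partner B is a terminal alkene. C3 is its methylene end. C1 carries the benzyl group.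

Which bonds must change? Two bonds form: C4-C3 and C2-C1. C5-C8 rises to a double bond. C4-C5 drops to a single bond. C8-C2 drops to a single bond. C3-C1 drops to a single bond. The carbonyl group and the ring oxygen end up in a bridge between C2 and C4. I keep that map fixed and go on.

Now the forecast. The forecaster reasoned that partner A would be a reluctant diene. It thought the ring would carry some stabilization through the ring oxygen and the carbonyl. It judged that partner B would bring no activating group. Neither partner should have a strongly matched frontier orbital. The forecaster concluded that the barrier should be high for this step.

The forecaster expected the two forming bonds to differ. It reasoned that C3 would be the accessible and electron-rich end of the alkene. It mistook C4 for the electron-poor end of the diene, which in this pyrone is C2. On that premise, the pairing should give the advanced bond, so C4-C3 should be the shorter one. It reasoned that the benzyl group would hold C1 back from C2. On the same mistaken view of the diene, the ring oxygen was thought to make C2 less electrophilic. C2-C1 should therefore be the longer bond. The forecaster reasoned that both new bonds would still be distant from their final lengths. It concluded that the transition state would be central.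

Now the calculation. Here the level is ωB97M-V/def2-TZVP//B3LYP-D3(BJ)/def2-SVP in the gas phase, energies are told in free energy (low modes after Grimme, 1 M) and a barrier is measured from the complex of the two partners, save where something else is named.

How high is the climb?

Keeping the structures of the saddle point and of the minima on both sides as B3LYP-D3(BJ)/def2-SVP gave them, the barrier in free energy (low modes after Grimme, 1 M) above the complex of the two partners in the gas phase is 26.2 kcal/mol at B3LYP-D3(BJ)/def2-SVP, 28.7 kcal/mol at B3LYP-D3(BJ)/def2-TZVP, 28.5 kcal/mol at M06-2X/def2-TZVP, 24.5 kcal/mol at PBE0-D3(BJ)/def2-TZVP and 29.2 kcal/mol at ωB97M-V/def2-TZVP. The blind forecast of 32.0 kcal/mol for the barrier in free energy (low modes after Grimme, 1 M) above the complex of the two partners at ωB97M-V/def2-TZVP//B3LYP-D3(BJ)/def2-SVP in the gas phase came out 2.8 kcal/mol too high.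

What lies beyond the barrier? The step closes with a reaction energy that comes to -19.6 kcal/mol between the minima at the two ends of the path, in free energy (low modes after Grimme, 1 M) at ωB97M-V/def2-TZVP//B3LYP-D3(BJ)/def2-SVP in the gas phase.

Now the geometry at the saddle point. The optimised structure has C4-C3 measuring 2.22 Å at the transition state. The forecast of 2.15 Å for C4-C3 came out 0.07 Å too short, which counts as a hit. On the oxygen side of the ring, the computed structure has C2-C1 measuring 2.20 Å. The forecast of 2.35 Å for C2-C1 came out 0.15 Å too long, which counts as a hit.

How much is left to close? I compare with the finished bicycle, which has C4-C3 measuring 1.56 Å at the product end of the path, along with C2-C1 measuring 1.55 Å.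

What does it cost to reach that saddle geometry? I pull the partners apart in my head and look at each alone. The electronic distortion energy of partner A at B3LYP-D3(BJ)/def2-SVP in the gas phase, 21.9 kcal/mol, is larger than that of partner B, 13.4 kcal/mol. Against that stands an electronic interaction energy of -19.8 kcal/mol between the two distorted partners at the transition state at B3LYP-D3(BJ)/def2-SVP in the gas phase.

Then the orbitals. The gap from the HOMO of partner B to the LUMO of partner A at B3LYP-D3(BJ)/def2-SVP, 4.8 eV, is smaller than the gap from the HOMO of partner A to the LUMO of partner B at B3LYP-D3(BJ)/def2-SVP, 6.4 eV.

Does charge move between the partners? By bond order is meant the Wiberg bond order in the IAO basis, by charge the IAO charge, at B3LYP-D3(BJ)/def2-SVP. Partner A has taken up 0.06 e of charge at the transition state, and partner B has given up 0.06 e of charge at the transition state.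

One question remains: how far have the bonds come? The forming bonds carry a bond order of 0.38 for C4-C3 at the transition state and a bond order of 0.39 for C2-C1. The link between the alkene carbons stands at a bond order of 1.48 for C3-C1. In the ring of partner A I read a bond order of 1.49 for C5-C8, a bond order of 1.36 for C4-C5 and a bond order of 1.35 for C8-C2.

C4-C3 has made 39% of its change in bond order, and C2-C1 has made 40% of its change in bond order. C2-C1 and C4-C3 are about equally far along at the transition state. The two forming bonds have made 39% of their change in bond order on average at the transition state. The path runs in one stage. The blind forecast that the transition state would be central does not hold: this is an early transition state.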